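The question: in the step `CO[B:5](OC)[CH2:8][C:1](CC#N)=[O:3]>>CO[B:5](OC)[O:3][C:1](CC#N)=[CH2:8]`, which bonds change between which atoms, how high is its barrier in two kinds of calculation, and what allowance carries over to a next step of the same class?

In the reactant `CO[B:5]([CH2:8][C:1](=[O:3])CC#N)OC`, boron B5 bears two methoxy groups and one carbon, the methylene carbon C8. C8 carries two hydrogens and is bonded on its other side to the carbonyl carbon C1, so boron stands one carbon away from the ketone group. C1 holds the carbonyl oxygen O3 and a cyanomethyl group, a methylene carbon that ends in the cyano group. As drawn, from left to right, this step is a 1,3-shift of boron from carbon to oxygen in an alpha-boryl ketone.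

The reacting atoms form the chain B5, C8, C1, O3. Boron stands at one end of it, and O3 at the other end is bonded to C1 alone, by a double bond. Four bonds change. B5-O3 forms. B5-C8 breaks. C8-C1 rises to a double bond, and C1-O3 drops to a single bond. The two methoxy groups remain on B5, and the cyanomethyl group remains on C1; none of their bonds stands among those that change.

The product `[CH2:8]=[C:1](CC#N)[O:3][B:5](OC)OC` is an isomer of the reactant, and neither molecule holds a ring. Its boron now bears three oxygens: O3 and the two methoxy oxygens. O3 links B5 to C1, and C8 has become a methylene end, joined to C1 by the new double bond.

Both barriers are electronic energies in the gas phase, counted from the reactant at its lowest located minimum, on geometries from B3LYP-D3(BJ)/def2-SVP. This step's barrier is 31.5 kcal/mol at B3LYP-D3(BJ)/def2-SVP and 32.6 kcal/mol at B3LYP-D3(BJ)/def2-TZVP: it moves by +1.1 kcal/mol. Its class, 50 steps computed alike, has a median of +1.4 kcal/mol for that change, with eight of ten from +0.7 kcal/mol to +1.7 kcal/mol: this step lies inside that span. For a next step of this class computed alike: add the class's median to the barrier at B3LYP-D3(BJ)/def2-SVP and allow for 0.7 kcal/mol: in eight of ten or more of these steps the sum lay that near the barrier at B3LYP-D3(BJ)/def2-TZVP. This step's own sum, 32.9 kcal/mol, misses its barrier at B3LYP-D3(BJ)/def2-TZVP by 0.3 kcal/mol: within the allowance; with nothing added the two barriers lie 1.1 kcal/mol apart; this step is one of the 50 steps counted.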